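`C[N:4]([N:3]=O)[NH:7][OH:6]`

The forecaster reasoned that the four atoms N3, N4, N7 and O6 would close into a small ring at the transition state. It pictured the hydroxyl oxygen shifting from one nitrogen to another while the nitroso group departs with it.

What do the drawn structures themselves say? The reactant is `C[N:4]([N:3]=O)[NH:7][OH:6]`. N4 bears a methyl group, the nitroso nitrogen N3 and the nitrogen N7; N7 bears a hydrogen and the hydroxyl oxygen O6. The products are `[H]/[N:7]=[N:4]/C` and `O=[N:3][OH:6]`. Between these pictures N4-N3 breaks, N7-O6 breaks, O6-N3 forms, and N4-N7 rises to a double bond. The reacting atoms make a ring of four.

What height of barrier did the forecaster reach? The forecaster argued that both breaking bonds should be weak. It thought that the nitroso nitrogen would readily accept the incoming oxygen. Against this, the forecaster judged that a four-membered ring would give poor orbital alignment, so the barrier was expected to be considerable though not prohibitive.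

Where did it place the transition state? The forecaster concluded that weak bonds breaking should put the transition state in the middle between the two sides. N7-O6 was expected to be stretched there, and O6-N3 was expected to be partly formed at a slightly greater distance.

What does the geometry of the saddle point look like? The calculation gives 2.32 Å for O6-N3 and 1.92 Å for N4-N3 and 1.99 Å for N7-O6 at the transition state.

How far has each bond changed there? Here by bond order is meant the Wiberg bond order in the IAO basis, by charge the IAO charge, at B3LYP-D3(BJ)/def2-SVP on the data set's geometries. The calculation gives O6-N3 with a bond order of 0.27 at the transition state, N4-N3 with a bond order of 0.47 and N7-O6 with a bond order of 0.43. The fourth bond of the ring appears as N4-N7 with a bond order of 1.58. On the shares of change: O6-N3 stands at 25% of its change in bond order, and N4-N3 stands at 62% of its change in bond order. For the other breaking bond, N7-O6 stands at 57% of its change in bond order. On the forming bond against each breaking one: at the transition state, O6-N3 is less advanced than N4-N3, and N7-O6 is further along than O6-N3 at the transition state. Over the set, on average the three forming and breaking bonds stand at 48% of their change in bond order at the transition state, and the calculation gives a synchronicity of 0.76 at the transition state.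

Where does the charge sit in the ring? The calculation gives O6 with a charge of -0.66 e at the transition state and N3 with a charge of 0.26 e.

How high is the barrier? A word on conventions: energies are given in electronic energy at B3LYP-D3/TZVP in the gas phase, unless something else is named, and a barrier is counted from the reactant as the data set optimised it on its own. The energies are the RGD1 data set's own, at B3LYP-D3/TZVP; the set assigned the saddle point to this reaction with a trained classifier and reports no path followed from it at a DFT level; bond orders and charges are ours, at B3LYP-D3(BJ)/def2-SVP on the data set's geometries. The calculation gives a barrier of 43.6 kcal/mol in electronic energy at B3LYP-D3/TZVP in the gas phase (above the reactant as the data set optimised it on its own). Between the two sides it gives a 1.1 kcal/mol reaction energy in electronic energy at B3LYP-D3/TZVP in the gas phase (between the molecules of the two sides, each as the data set optimised it on its own). For the way back it gives a reverse barrier of 42.5 kcal/mol in electronic energy at B3LYP-D3/TZVP in the gas phase (above the separate products, each as the data set optimised it on its own).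

What became of the forecast, item by item? On the barrier: the blind forecast of 32.0 kcal/mol for the barrier in electronic energy at B3LYP-D3/TZVP in the gas phase (above the reactant as the data set optimised it on its own) was 11.6 kcal/mol too low. On the forming bond: the blind forecast of 1.90 Å for O6-N3 at the transition state was 0.42 Å too short. On the bond to the hydroxyl oxygen: the forecast of 1.80 Å for N7-O6 was 0.19 Å too short. On the position of the transition state: the blind forecast that the transition state would be central holds: this is a central transition state.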